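`C[C:2](=[C:9]=O)[CH:4](C)[C:3](N)=O`

Question: for the shift of the carbamoyl carbon C3 in `C[C:2](=[C:9]=O)[CH:4](C)[C:3](N)=O`, giving `C/[C:2]([C:9](=O)[C:3](N)=O)=[CH:4]/C`, what did a forecast made from the structures alone say about the barrier, the two partial bonds and the position of the transition state, and what does the calculation give?

The forecaster could see the two drawn structures, the list of bonds that change, the level and the medium. It could see no energy, no length and no bond order of the calculation.

The drawn structures show this. In the reactant C3, which bears the amino group and its own oxygen, is bonded to C4, and C4 is bonded to C2, the inner carbon of the ketene unit whose other carbon is C9. In the product C3 is bonded to C9. Between the two pictures C3-C9 forms and C4-C3 breaks. C4-C2 rises to a double bond, and C2-C9 drops to a single bond. The reacting atoms C4, C2, C9 and C3 make a ring of four atoms at the transition state.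

The forecaster reasoned that C9 would take up a new bond readily. It thought that C3 could carry some negative charge while bridging C4 and C9, helped by its amide oxygen and amino group. Against this the forecaster argued that a four-membered ring would be costly and, mistakenly, that the bond from C4 to C3 should be an ordinary single bond with nothing to weaken it; that bond is in fact weakened by being allylic to the C2-C9 double bond. The barrier was therefore expected to lie above that of simple pericyclic steps and below that of a homolytic cleavage. The forecaster expected the product to be the more stable side, which should pull the transition state toward the reactant. It also reasoned that the old bond would have to be nearly broken before C9 could be reached, so that the transition state should be central. Both partial bonds were expected to have about the same length.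

Now the geometry. The saddle point shows 2.07 Å for C3-C9 and 2.25 Å for C4-C3 at the transition state. For what comes next, charges are IAO charges and bond orders are Wiberg bond orders in the IAO basis, at B3LYP-D3(BJ)/def2-SVP on the data set's geometries. On how much each of the two has changed: C3-C9 has made 41% of its change in bond order at the transition state, and C4-C3 has made 68% of its change in bond order. Over both, on average the two forming and breaking bonds stand at 55% of their change in bond order. The calculation also gives C4-C2 with a bond order of 1.26 and C2-C9 with a bond order of 1.43.

For the energies, the level is B3LYP-D3/TZVP in the gas phase and the energies are given in electronic energy, unless something else is named; a barrier is counted from the reactant as the data set optimised it on its own. The saddle point and the energies, at B3LYP-D3/TZVP, come from the RGD1 data set, which assigned the saddle point to this reaction with a trained classifier and reports no path followed from it at a DFT level; ours, on the data set's geometries, are the bond orders and charges, at B3LYP-D3(BJ)/def2-SVP. The calculation gives a barrier of 71.9 kcal/mol in electronic energy at B3LYP-D3/TZVP in the gas phase (above the reactant as the data set optimised it on its own). For the two sides it gives a reaction energy in electronic energy at B3LYP-D3/TZVP in the gas phase (between the molecules of the two sides, each as the data set optimised it on its own) that comes to -2.1 kcal/mol. For the back reaction it gives a reverse barrier of 74.0 kcal/mol in electronic energy at B3LYP-D3/TZVP in the gas phase (above the product as the data set optimised it on its own).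

The verdicts, item by item. On the position: the blind forecast that the transition state would be central holds: the transition state is central. On the forming bond: the blind forecast of 2.05 Å for C3-C9 at the transition state was 0.02 Å too short, which counts as a hit. On the breaking bond: the forecast of 2.00 Å for C4-C3 was 0.25 Å too short. On the barrier: the blind forecast of 38.0 kcal/mol for the barrier in electronic energy at B3LYP-D3/TZVP in the gas phase (above the reactant as the data set optimised it on its own) was 33.9 kcal/mol too low.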